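We begin with what stays put on both sides of the board: the dihydroisoxazole ring with its stereocentre, the amide on the ring's imine carbon, and the cyano methoxyimino group at the end of that amide. The ligands on cobalt that take no part in the change also stay where the drawing puts them. With that fixed, we write the step out in full: `[CoH:4]<-1(<-[CH2:5]=[CH:1]1[C@H]1CC(=NO1)NC(=O)/C(C#N)=N/OC)(<-[C-:6]#[O+])(<-[P:3](C)(C)C)<-[C-]#[O+]>>[Co:4](<-[C-:6]#[O+])([C@H:1]([CH3:5])[C@H]1CC(=NO1)NC(=O)/C(=N/OC)C#N)(<-[P:3](C)(C)C)<-[C-]#[O+]`.

Arrows mark ligand atoms that lend electrons to the metal, and arrows from neighbouring carbons stand together for one side-on hold. The step is a hydride shift from cobalt to the end carbon of a bound alkene. The ligands on Co4 at the start include trimethylphosphine and two carbon monoxide ligands, along with H4 and the alkene of C1 and C5. C1 carries the dihydroisoxazole ring, and C5 carries only its own hydrogens. C5-H4 forms, and Co4-H4 and Co4-C5 pass into an agostic contact. On the end side of the drawing, we find an alkyl on Co4: C1 holds the metal by a single bond, and C5 has become a methyl group. Everything that moves sits in this small patch around the metal, and the long amide arm simply rides along on C1.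

Now we list what the drawing leaves open. Which spin state do we take? How does the alkene sit against the bond from Co4 to H4? Where does P3 stand on the metal? Does H4 leave Co4 early or late in the step? Does the methyl group keep any contact with Co4 at the end? And what does the shift cost?

OrbMol v2 (a neural network potential) yielded both energies and geometries; OrbMol v2 imitates ωB97M-V/def2-TZVPD, and a small network trained at this level on similar steps corrected energies and geometries alike. The complex was treated as a singlet throughout. The alkene starts turned across the bond from Co4 to H4 and has not fully lined up at the transition state. On Co4, P3 starts beside H4, and at the end it still stands beside H4.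

We follow the moving hydrogen first. Co4-H4 stands at 1.49 Å in the transition structure, against 1.47 Å in the first minimum and 1.75 Å in the second minimum. At the saddle point C5-H4 is 1.67 Å, in the second minimum 1.16 Å. Next we turn to the carbons of the alkene. In the first minimum Co4-C5 is 2.05 Å, at the transition state 2.10 Å, in the second minimum 2.20 Å. Co4-C1 goes from 2.05 Å in the transition state to 1.95 Å in the second minimum. C1-C5 is 1.41 Å in the transition state, against 1.40 Å in the first minimum and 1.50 Å in the second minimum. Then we check the bystanders on the metal. At the transition state Co4-C6 comes to 1.77 Å; it is 1.80 Å in the first minimum and 1.74 Å in the second minimum. Co4-P3 passes from 2.16 Å through 2.20 Å in the transition state to 2.22 Å. At the end H4 and C5 are held by Co4 in an agostic contact that is not drawn.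

That leaves the cost, and we write it at the foot of the board. Gas-phase electronic energy is meant, measured from the first minimum. The hydride crosses a 10.4 kcal/mol barrier. A single starting conformer stands behind the barrier. The end lies at -0.9 kcal/mol against the start, which counts as level. Electronic energies include no zero-point energy, while a hydrogen moves in this step. Forms with the ligands rearranged were not computed, and no other reactive group of the molecule was tested. Only this one step of the cycle was computed. The drawing fixed which carbon ends on cobalt, and the calculation did not choose it.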